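Look at this step with me: `C[C:2](=[CH2:4])[C:5](c1ccc(Br)cc1)=[N+:8]=[N-:1]>>C[C:2]1=[C:5](c2ccc(Br)cc2)[N:8]=[N:1][CH2:4]1`. You can read a good deal off the drawing alone, so take the left side. C5 carries a bromophenyl ring, with the bromine para to the point of attachment, and it is also joined to N8, the inner nitrogen of the diazo group. N8 bears the formal positive charge, and N1, at the outer end of that group, bears the formal negative charge. Next to C5 stands C2, which carries a methyl group and a double bond to C4, a methylene end. So C4 and N1 are the two ends of one chain of five atoms: C4, C2, C5, N8, N1.

Now the right side. The molecule there holds a five-membered ring and carries no formal charges. The ring atoms are C2, C5, N8, N1 and C4. The methyl group stays on C2, and the bromophenyl ring stays on C5. C4-N1 is the new bond. C2-C5 rises to a double bond, and C4-C2 and C5-N8 each drop to a single bond. Between N8 and N1 the drawing shows a double bond on both sides.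

The step drawn here, read from left to right, is a 1,5-electrocyclisation of a vinyldiazo compound to a 3H-pyrazole.

You need the setting for the numbers. The setting, unless another is named: electronic energy, B3LYP-D3(BJ)/def2-SVP, the gas phase; a barrier is measured from the minimum at the reactant end of the path. Bond orders are Wiberg bond orders in the IAO basis.

Now walk along the path with your eye on C4 and N1. At 24% of the stretch of the path in which the bonds change the electronic energy at B3LYP-D3(BJ)/def2-SVP in the gas phase is 18.9 kcal/mol above the minimum at the reactant end of the path, with C4-N1 at 2.41 Å (bond order 0.20).

Where does the transition state lie? The transition state comes at 43% of the stretch of the path in which the bonds change.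

And how high does it stand? The calculation gives a barrier of 22.5 kcal/mol at B3LYP-D3(BJ)/def2-SVP in the gas phase, in electronic energy, above the minimum at the reactant end of the path. Beside it stands a barrier of 23.8 kcal/mol at ωB97M-V/def2-TZVP//B3LYP-D3(BJ)/def2-SVP in the gas phase, in electronic energy, above the minimum at the reactant end of the path.

How far has the bond change come at that transition state? Judged by how far the bond change has come at the transition state, 38% (under 40% early, over 60% late), the transition state is early; the per cent of the stretch says where it lies on the way, which is another measure. Along the path the bonds change in one stage.

At which point has C4-N1 made half of its change? C4-N1 has made half of its change by 51% of the stretch of the path in which the bonds change.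

Look once more at C4 and N1. At 49% of the stretch of the path in which the bonds change the electronic energy at B3LYP-D3(BJ)/def2-SVP in the gas phase is 21.9 kcal/mol above the minimum at the reactant end of the path, with C4-N1 at 2.14 Å (bond order 0.51).

The path goes on beyond the point at 49% of that stretch: the energy there is still 34.0 kcal/mol above the minimum at the product end of the path. The calculation finds a reaction energy of -12.1 kcal/mol at B3LYP-D3(BJ)/def2-SVP in the gas phase, in electronic energy, between the minima at the two ends of the path.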